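`CC[CH:2]=[C:6]=O.CC(F)=[C:7]=[O:1]`

Study notes, a ketene pair. C2 carries an ethyl group and one hydrogen and is double-bonded to C6, a central ketene carbon with its own oxygen. In the other molecule, C7 is the central ketene carbon, double-bonded to O1, and the carbon next to it bears a methyl group and a fluorine. The reaction as drawn: `CC[CH:2]=[C:6]=O.CC(F)=[C:7]=[O:1]>>CC[C@H:2]1[C:6](=O)[O:1]/[C:7]1=C(\C)F`. As drawn, from left to right, this step is a [2+2] cycloaddition of two ketenes to a 4-alkylidene beta-lactone (the diketene type).

Reading the drawing: two bonds form, C2-C7 and C6-O1. C2-C6 drops to a single bond, and C7-O1 drops to a single bond. The product holds a four-membered lactone ring with an exocyclic double bond that carries the methyl group and the fluorine.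

What to look for before any energy? From the structures one would expect C2 to attack C7, and the fluorine should make C7 more electrophilic. The forecaster reasoned that both ketenes would be somewhat stabilised by their substituents, and that this would reduce the driving force, but the premise is mistaken, as fluorine destabilises a ketene. The forecaster judged that the ring would work against the energy release, but that trading cumulated double bonds for new single bonds and an ester group would be a net gain. The forecaster expected a barrier eased by polar acceleration, and it expected a clearly downhill reaction.

What follows is electronic energy at ωB97M-V/def2-TZVP on geometries from B3LYP-D3(BJ)/def2-SVP in the gas phase wherever nothing else is named, with each barrier counted from the separated molecules. For the climb itself, the calculation gives a barrier of 8.2 kcal/mol in electronic energy above the separated molecules at ωB97M-V/def2-TZVP//B3LYP-D3(BJ)/def2-SVP in the gas phase. The blind forecast of 26.0 kcal/mol for the barrier in electronic energy above the separated molecules at ωB97M-V/def2-TZVP//B3LYP-D3(BJ)/def2-SVP in the gas phase came out 17.8 kcal/mol too high.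

Now the same structures under other methods. Side by side, keeping the structures of the saddle point and of the minima on both sides as B3LYP-D3(BJ)/def2-SVP gave them, the barrier in electronic energy above the separated molecules in the gas phase is 5.3 kcal/mol at B3LYP-D3(BJ)/def2-SVP, 9.5 kcal/mol at B3LYP/6-31G(d), 2.0 kcal/mol at PBE0-D3(BJ)/def2-SVP, 4.1 kcal/mol at PBE0-D3(BJ)/def2-TZVP and 8.2 kcal/mol at ωB97M-V/def2-TZVP. Shift by shift, in electronic energy in the gas phase, the change from B3LYP-D3(BJ)/def2-SVP to B3LYP/6-31G(d)//B3LYP-D3(BJ)/def2-SVP raises the barrier, counted from the separated molecules, by 4.2 kcal/mol. Next, in electronic energy in the gas phase, the change from B3LYP-D3(BJ)/def2-SVP to PBE0-D3(BJ)/def2-SVP//B3LYP-D3(BJ)/def2-SVP lowers the barrier, counted from the separated molecules, by 3.3 kcal/mol. Then, in electronic energy in the gas phase, the change from B3LYP-D3(BJ)/def2-SVP to PBE0-D3(BJ)/def2-TZVP//B3LYP-D3(BJ)/def2-SVP lowers the barrier, counted from the separated molecules, by 1.2 kcal/mol.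

Solvent shifts come last. Going from the gas phase to a conductor-like polarizable continuum model of acetonitrile at B3LYP-D3(BJ)/def2-SVP, in electronic energy, lowers the barrier, counted from the separated molecules, by 5.6 kcal/mol. Also, going from the gas phase to the SMD (solvation model based on density) continuum model of acetonitrile at B3LYP-D3(BJ)/def2-SVP, in electronic energy, lowers the barrier, counted from the separated molecules, by 5.6 kcal/mol. For the other solvent, going from the gas phase to a conductor-like polarizable continuum model of toluene at B3LYP-D3(BJ)/def2-SVP, in electronic energy, lowers the barrier, counted from the separated molecules, by 3.0 kcal/mol. And going from the gas phase to the SMD (solvation model based on density) continuum model of toluene at B3LYP-D3(BJ)/def2-SVP, in electronic energy, lowers the barrier, counted from the separated molecules, by 2.3 kcal/mol.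

That leaves where the step ends up. The step comes with a -40.8 kcal/mol reaction energy in electronic energy between the minima at the two ends of the path at ωB97M-V/def2-TZVP//B3LYP-D3(BJ)/def2-SVP in the gas phase. Beside it stands a -38.3 kcal/mol reaction energy in electronic energy between the minima at the two ends of the path at B3LYP-D3(BJ)/def2-SVP in the gas phase. The third figure is a -44.9 kcal/mol reaction energy in electronic energy between the separate, relaxed molecules of the two sides at ωB97M-V/def2-TZVP//B3LYP-D3(BJ)/def2-SVP in the gas phase. The blind forecast of -22.0 kcal/mol for the reaction energy in electronic energy between the separate, relaxed molecules of the two sides at ωB97M-V/def2-TZVP//B3LYP-D3(BJ)/def2-SVP in the gas phase came out 22.9 kcal/mol too high.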